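A: On seeing `C/[C:4](=C/N)[C:9](C)(N)[C-:8]=[NH2+:7]>>C[C:4](=C/N)/[C:8]([NH2:7])=[C:9](\C)N` the forecaster thought of the alkenyl carbon C4 shifting from C9 to its neighbour C8.

B: What stands on the drawing itself?

A: C8 carries a formal negative charge and is doubly bonded to N7, which carries a formal positive charge. C9 is quaternary, with a methyl group, an amino group, C8 and C4 on it. C4 carries a methyl group and a double bond to a carbon with an amino group. C8-C4 forms and C9-C4 breaks. C8-N7 drops to a single bond and C8-C9 rises to a double bond, so the product is neutral, with an amino group on each end of that double bond.

B: Which way did the forecaster reason from there?

A: The forecaster reasoned that a reactant with separated charges should sit high in energy. The forecaster judged the neutral conjugated product to be much more stable. It concluded that the transition state would be early.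

B: And the geometry at that point?

A: The forecaster pictured a bridged arrangement with C4 straddling C8 and C9. C8-C4 should be only partly formed there, and C9-C4 should be only slightly stretched.

B: Where should the cost lie?

A: The forecaster expected it in disrupting what it mistook for conjugation of the carbanion with the iminium (the lone pair on C8 is in fact orthogonal to the C8-N7 π bond) and in beginning to break a carbon-carbon single bond.

B: How high does the calculation put the barrier?

A: Barriers are counted from the minimum at the reactant end of the path; unless something else is named they are given in electronic energy, in the gas phase, at ωB97M-V/def2-TZVP//B3LYP-D3(BJ)/def2-SVP. The barrier in electronic energy above the minimum at the reactant end of the path in the gas phase, always with the saddle point and the minima on both sides as optimised at B3LYP-D3(BJ)/def2-SVP, comes to 21.5 kcal/mol at B3LYP-D3(BJ)/def2-SVP, 21.4 kcal/mol at M06-2X/def2-TZVP and 23.5 kcal/mol at ωB97M-V/def2-TZVP. The blind forecast of 12.0 kcal/mol for the barrier in electronic energy above the minimum at the reactant end of the path at ωB97M-V/def2-TZVP//B3LYP-D3(BJ)/def2-SVP in the gas phase lies 11.5 kcal/mol under the calculated value.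

B: What separates the two ends of the path?

A: The step comes with a reaction energy of -35.2 kcal/mol in electronic energy between the minima at the two ends of the path at ωB97M-V/def2-TZVP//B3LYP-D3(BJ)/def2-SVP in the gas phase.

B: How many stages does the path have?

A: The path has a single stage, with a single imaginary frequency of 415i cm-1 at its saddle point.

B: Take C8-C4 now.

A: The calculation has a C8-C4 distance of 1.48 Å at the product end of the path and a C8-C4 distance of 1.72 Å at the transition state. The forecast of 2.05 Å for C8-C4 is 0.33 Å longer than the calculated value.

B: And the bond that breaks?

A: Here the optimised structures give a C9-C4 distance of 1.54 Å at the reactant end of the path and a C9-C4 distance of 1.76 Å at the transition state. The forecast of 1.68 Å for C9-C4 is 0.08 Å shorter than the calculated value and counts as a hit. C9-C4 at the transition state, 1.76 Å, is longer than C8-C4, 1.72 Å.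

B: What does the imaginary mode stretch?

A: Of the stretching of the two forming and breaking bonds in the imaginary mode, C9-C4 makes up 53%.

B: What do the bond orders say at the saddle point?

A: The bond orders are of Wiberg's kind, in the IAO basis and the charges are IAO charges, at B3LYP-D3(BJ)/def2-SVP. The computed structure has a C8-C4 bond order of 0.61 at the transition state and a C9-C4 bond order of 0.58. Next to them come a C8-N7 bond order of 1.19 and a C8-C9 bond order of 1.16.

B: And the charges on the three carbons?

A: The calculation pairs C8 with a charge of -0.18 e at the reactant end of the path with C8 with a charge of -0.23 e at the transition state. Beside these stand C9 with a charge of 0.12 e at the reactant end of the path and C9 with a charge of 0.18 e at the transition state. The third pair is C4 with a charge of -0.09 e at the reactant end of the path and C4 with a charge of -0.06 e at the transition state.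

B: How far along are the two bonds?

A: C8-C4 has made 57% of its change in bond order, and C9-C4 has made 39% of its change in bond order. The two forming and breaking bonds have made 48% of their change in bond order on average. As for the position of the saddle point, the blind forecast that the transition state would be early does not hold: this is a central transition state.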